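The bonds to be made in `c1ccc([C:9]#[N+:2][S-:7])cc1.C[C:1](C=O)=[CH2:3]>>C[C@@:1]1(C=O)[S:7][N:2]=[C:9](c2ccccc2)[CH2:3]1` are C9-C3 and S7-C1. C3-C1 drops to a single bond, and C9-N2, drawn triple on the left, stands double on the right. As drawn, from left to right, this step is a 1,3-dipolar cycloaddition of a nitrile sulfide to an alkene. Partner A is `[S-:7][N+:2]#[C:9]c1ccccc1`, which bears N2, S7 and C9, and partner B is `[CH2:3]=[C:1](C)C=O`, which bears C1 and C3.

C9 carries a phenyl ring, and C3 is a methylene end. C1 carries a methyl group and a formyl group. S7 bears the formal negative charge of partner A. The drawn product holds a five-membered ring. Does this ring close in a single stage, and which new bond moves first? The path has a single stage, and along the path C9-C3 changes before S7-C1.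

How long are the forming bonds at the saddle point? The optimised structure has 2.23 Å for C9-C3 and 2.88 Å for S7-C1 at the transition state. The product has a C9-C3 distance of 1.52 Å at the product end of the path and an S7-C1 distance of 1.88 Å.

How far has each bond come at that point? The bond orders are of Wiberg's kind, in the IAO basis and the charges are IAO charges, at B3LYP-D3(BJ)/def2-SVP. C9-C3 stands at 28% of its change in bond order at the transition state, and S7-C1 stands at 17% of its change in bond order. The two drawn multiple bonds stand at a bond order of 2.13 for C9-N2 and a bond order of 1.59 for C3-C1.

Where does the saddle point lie between the two ends of the path? On average the two forming bonds stand at 23% of their change in bond order, and the saddle point is early.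

Which partner gives electrons on the way there? Partner A has given up 0.09 e of charge at the transition state, and partner B has taken up 0.09 e of charge at the transition state.

For the energies, unless something else is named, barriers are counted from the complex of the two partners and given in free energy (harmonic, 1 M), in the gas phase, at ωB97X-D/def2-TZVP//B3LYP-D3(BJ)/def2-SVP. Which pair of frontier orbitals lies closer? The gap from the HOMO of partner A to the LUMO of partner B at B3LYP-D3(BJ)/def2-SVP, 3.9 eV, is smaller than the gap from the HOMO of partner B to the LUMO of partner A at B3LYP-D3(BJ)/def2-SVP, 5.2 eV.

What does it cost to bend each partner into shape? The electronic distortion energy of partner A at B3LYP-D3(BJ)/def2-SVP in the gas phase, 11.5 kcal/mol, is larger than that of partner B, 7.1 kcal/mol. Against that cost stands an electronic interaction energy of -15.8 kcal/mol between the two distorted partners at the transition state at B3LYP-D3(BJ)/def2-SVP in the gas phase.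

How high is the climb? The calculation gives a barrier of 16.5 kcal/mol above the complex of the two partners, in free energy (harmonic, 1 M) at ωB97X-D/def2-TZVP//B3LYP-D3(BJ)/def2-SVP in the gas phase.

And where does the step end? The path closes with a reaction energy that comes to -34.5 kcal/mol between the minima at the two ends of the path, in free energy (harmonic, 1 M) at ωB97X-D/def2-TZVP//B3LYP-D3(BJ)/def2-SVP in the gas phase.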